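The bonds to be made and broken in `COC[C@@H]1C[C@H:3]2[CH:8]=[N:5][C@@H:7]1[N:9]=[N:6]2>>COC[C@@H]1C[CH:3]=[CH:8][N:5]=[CH:7]1.[N:6]#[N:9]` can be read off the two sides. C3-N6 and N9-C7 break, and no pair of atoms that stood apart in the reactant is joined. Every other change is a change of order between atoms already bonded: C3-C8 rises to a double bond, C7-N5 rises to a double bond, N5-C8 drops to a single bond, and N6-N9 rises to a triple bond.

The reactant `COC[C@@H]1C[C@H:3]2[CH:8]=[N:5][C@@H:7]1[N:9]=[N:6]2` is bicyclic, with C3 and C7 as its bridgeheads. Three bridges of two atoms each run between them. One is N6 and N9, joined by a double bond. One is C8 and N5, also joined by a double bond. The third is a methylene group on C3 and, on C7, the carbon bearing the methoxymethyl group. Those two carbons and the methoxymethyl group keep all their connections.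

Take away the nitrogen bridge and a six-membered ring remains: C3, C8, N5, C7, the substituted carbon and the methylene group. This ring is the skeleton of the product `COC[C@H]1[CH:7]=[N:5][CH:8]=[CH:3]C1`. Each bridgehead carries one hydrogen and exchanges its single bond to a bridge nitrogen for a double bond to its ring neighbour, C3 to C8 and C7 to N5. The other product, `[N:6]#[N:9]`, is dinitrogen, made of N6 and N9 alone. One saddle point joins the reactant to these two products. How high does that saddle point stand?

Each number in a solvent rests on single points at the gas-phase geometries, in electronic energy at B3LYP-D3(BJ)/def2-SVP, and is set against the gas phase; the barrier is counted from the minimum at the reactant end of the path; up to 0.5 kcal/mol counts as about the same. The calculation gives the loss of dinitrogen a barrier of 7.9 kcal/mol in the gas phase. With the conductor-like model, acetonitrile raises the barrier by 1.8 kcal/mol; toluene raises it by 1.0 kcal/mol. With SMD, acetonitrile raises the barrier by 2.3 kcal/mol; toluene raises it by 1.1 kcal/mol. For each solvent the two continuum models, the conductor-like one and SMD, give barriers within 0.5 kcal/mol of each other. The charges are IAO charges. The labelled atoms are the bridgeheads C3 and C7, the bridge nitrogens N6 and N9, and C8 and N5 of the other unsaturated bridge; at them C3-N6 and N9-C7 break, C3-C8 and C7-N5 rise to double bonds, N6-N9 rises to a triple bond and N5-C8 drops to a single bond. The labelled atoms bear about as much charge, whatever its sign, at the transition state as at the reactant end of the path. Of every 100 steps computed alike whose labelled atoms bear about as much charge, signs aside, at the transition state, acetonitrile in the conductor-like model lowers the barrier in 51, leaves it about the same in 33 and raises it in 16: this step is one of the 16 with the higher barrier; in SMD acetonitrile raises this step's barrier.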